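Look at the bonds that have to be made and broken, named by their atom labels, in this reaction: `COc1ccc(N2[CH2:4][CH:5]=[CH:2][CH2:6]2)cc1>>COc1ccc(-n2[cH:4][cH:5][cH:2][cH:6]2)cc1.[H][H]`. As drawn, from left to right, this step is a loss of dihydrogen from a five-membered ring (a 1,4-elimination across the ring).

What is the starting molecule? `COc1ccc(N2[CH2:4][CH:5]=[CH:2][CH2:6]2)cc1` is a five-membered ring of one nitrogen and four carbons, and the ring nitrogen carries a benzene ring with a methoxy group para to it. Go round the ring from the nitrogen and you meet C4, C5, C2 and C6, and C6 is bonded to the nitrogen again. C4 and C6 are methylene carbons, each bonded to the nitrogen and each bearing two hydrogens: H4 is one of the pair on C4, and H6 is one of the pair on C6. C5 and C2 are the alkene carbons, joined by the one double bond of the ring, and each bears one hydrogen.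

Which bonds are lost? H4-C4 breaks, and C6-H6 breaks. That takes one hydrogen from each methylene carbon, and the second hydrogen on each stays where it is. C4 and C6 are not bonded to each other: the nitrogen stands between them on one side of the ring, C5 and C2 on the other. What is made from the two hydrogens? H4-H6 forms, and H4 and H6 end up as a molecule of their own, `[H][H]`. One molecule stands on the left of the arrow, two on the right.

What of the carbon skeleton? C4-C5 rises to a double bond, C2-C6 rises to a double bond, and C5-C2 drops to a single bond. The nitrogen's bond to the benzene ring and the methoxy group appear among none of the changes. The product `COc1ccc(-n2[cH:4][cH:5][cH:2][cH:6]2)cc1` carries a pyrrole ring, and C4 and C6 now bear one hydrogen each.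

In this class one molecule passes through the saddle point; level, geometries and harmonic frequencies: B3LYP-D3(BJ)/def2-SVP, gas phase; both barriers count from the reactant at its lowest located minimum. The energy that vibrations keep at absolute zero, the zero-point energy, differs between starting point and saddle point: that difference is added. In electronic energy 52.4 kcal/mol, with zero-point energy 47.6 kcal/mol: this reaction's correction comes to -4.8 kcal/mol. In the 159 reactions counted for this class the median correction is -4.6 kcal/mol, four in five from -5.1 kcal/mol to -4.5 kcal/mol. A margin of 0.5 kcal/mol around the electronic barrier less 4.6 kcal/mol took in at least four in five of these reactions: keep it for a further reaction. What the median correction gives here, 47.8 kcal/mol, misses the computed 47.6 kcal/mol by 0.2 kcal/mol: inside the margin.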